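In `FC(F)C1(C(F)F)C[C:2](=[S:3])C1.C[C:10](=[O:9])[O:1][OH:5]>>FC(F)C1(C(F)F)C[C:2](=[S:3]=[O:5])C1.C[C:10]([OH:9])=[O:1]` the bonds to be made are S3-O5 and H5-O9, and the bonds to be broken are O5-H5 and O5-O1. The step drawn here, read from left to right, is an oxidation of a thiocarbonyl compound at sulfur to a sulfine (a thiocarbonyl oxide) by a peracid.

What does the drawing tell about the atoms? O5 is the terminal oxygen of the peracid and carries H5, O1 links O5 to C10, and O9 is the carbonyl oxygen on C10. On the product side O5 stands on S3 and the former H5 stands on O9. O1-C10 rises to a double bond, and C10-O9 drops to a single bond. S3 is double-bonded to C2, a member of a four-membered ring, and the ring carbon across from C2 carries two difluoromethyl groups.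

The saddle point and the minima on both sides of it were optimised at B3LYP-D3(BJ)/def2-SVP, and every other level named below is a single point on those geometries. How high is the barrier at the level of the optimisation, and what do the other levels give?

Here the level is B3LYP-D3(BJ)/def2-SVP in the gas phase, energies are told in electronic energy and a barrier is measured from the separated molecules, save where something else is named. The calculation assigns this step a barrier that comes to 7.7 kcal/mol in electronic energy above the separated molecules at B3LYP-D3(BJ)/def2-SVP in the gas phase.

What does the next level give for this saddle point? On those geometries the step has a barrier that comes to 11.5 kcal/mol in electronic energy above the separated molecules at B3LYP/6-31G(d)//B3LYP-D3(BJ)/def2-SVP in the gas phase.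

And the remaining level? Here the step shows a barrier that comes to 18.4 kcal/mol in electronic energy above the separated molecules at ωB97M-V/def2-TZVP//B3LYP-D3(BJ)/def2-SVP in the gas phase.

What about the two sides of the reaction as a whole? For the optimised level the step has a -33.5 kcal/mol reaction energy in electronic energy between the separate, relaxed molecules of the two sides at B3LYP-D3(BJ)/def2-SVP in the gas phase. On those geometries the first of the other two levels yields a -31.8 kcal/mol reaction energy in electronic energy between the separate, relaxed molecules of the two sides at B3LYP/6-31G(d)//B3LYP-D3(BJ)/def2-SVP in the gas phase. On the same geometries the second of them comes out with a -45.5 kcal/mol reaction energy in electronic energy between the separate, relaxed molecules of the two sides at ωB97M-V/def2-TZVP//B3LYP-D3(BJ)/def2-SVP in the gas phase.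

How far does each single-point barrier lie from the barrier of the optimisation? With B3LYP-D3(BJ)/def2-SVP as the reference, B3LYP/6-31G(d)//B3LYP-D3(BJ)/def2-SVP gives a barrier, counted from the separated molecules, that is 3.8 kcal/mol higher, in electronic energy in the gas phase. With B3LYP-D3(BJ)/def2-SVP as the reference, ωB97M-V/def2-TZVP//B3LYP-D3(BJ)/def2-SVP gives a barrier, counted from the separated molecules, that is 10.7 kcal/mol higher, in electronic energy in the gas phase.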